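`CC[CH:1]=[N+:6]=[N-:5].C/[N:9]=[CH:2]/CC(F)F`

The ring in which the bonds change holds five atoms, C1, N6, N5, N9 and C2, as the drawn reaction makes plain: `CC[CH:1]=[N+:6]=[N-:5].C/[N:9]=[CH:2]/CC(F)F>>CC[C@@H:1]1[N:6]=[N:5][N:9](C)[C@H:2]1CC(F)F`. As drawn, from left to right, this step is a 1,3-dipolar cycloaddition of a diazo compound to an imine. Partner A is `CC[CH:1]=[N+:6]=[N-:5]`, which bears C1, N5 and N6, and partner B is `C/[N:9]=[CH:2]/CC(F)F`, which bears C2 and N9.

Two bonds form, C1-C2 and N5-N9, and each joins an atom of partner A to an atom of partner B. C1-N6 drops to a single bond, and C2-N9 drops to a single bond as well. N6-N5 is drawn double on both sides. C1 bears an ethyl group and a hydrogen. C2 bears a hydrogen and a methylene group that leads to a carbon with two fluorines, and N9 bears a methyl group. N5 and N6 carry no substituent. How far have the two new bonds come at the saddle point, and which of them has come further? Which partner gives up electrons? What does it cost to bend each partner into shape, and how high is the barrier?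

Charges are IAO charges and bond orders are Wiberg bond orders in the IAO basis, at B3LYP-D3(BJ)/def2-SVP. The optimised transition state shows lengths of 2.06 Å for C1-C2 and 2.23 Å for N5-N9 at the transition state. The product end of the path has C1-C2 measuring 1.54 Å at the product end of the path and N5-N9 measuring 1.37 Å. In terms of bonding, the transition state carries a C1-C2 bond order of 0.46 at the transition state and an N5-N9 bond order of 0.30. Among the bonds already present in the partners, it has a C1-N6 bond order of 1.18, a C2-N9 bond order of 1.50 and an N6-N5 bond order of 2.34.

Which new bond has come further? C1-C2 is further along than N5-N9 at the transition state. In numbers, C1-C2 stands at 47% of its change in bond order at the transition state, and N5-N9 stands at 27% of its change in bond order. The two forming bonds have made 37% of their change in bond order on average, and this is an early transition state. The path runs in one stage.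

Now the flow of electrons. Partner A has given up 0.19 e of charge at the transition state, and partner B has taken up 0.19 e of charge at the transition state. For the energies that come next, unless the sentence names something else, read every energy as electronic energy at ωB97M-V/def2-TZVP on geometries from B3LYP-D3(BJ)/def2-SVP in the gas phase and every barrier as measured from the separated molecules. In the frontier orbitals, the gap from the HOMO of partner B to the LUMO of partner A at B3LYP-D3(BJ)/def2-SVP, 5.9 eV, is larger than the gap from the HOMO of partner A to the LUMO of partner B at B3LYP-D3(BJ)/def2-SVP, 5.3 eV.

What does the bending cost? The electronic distortion energy of partner A at B3LYP-D3(BJ)/def2-SVP in the gas phase, 21.3 kcal/mol, is larger than that of partner B, 12.6 kcal/mol. Set against that cost is an electronic interaction energy of -23.1 kcal/mol between the two distorted partners at the transition state at B3LYP-D3(BJ)/def2-SVP in the gas phase. The 21.3 kcal/mol of electronic energy to distort partner A, the 12.6 kcal/mol of electronic energy to distort partner B and the electronic interaction energy of -23.1 kcal/mol between them add up to the barrier of 10.8 kcal/mol in electronic energy above the separated molecules at B3LYP-D3(BJ)/def2-SVP in the gas phase.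

How high is the barrier of the step? The climb to the transition state comes to a 14.5 kcal/mol barrier above the separated molecules, in electronic energy at ωB97M-V/def2-TZVP//B3LYP-D3(BJ)/def2-SVP in the gas phase. The step closes with a reaction energy that comes to -31.2 kcal/mol between the separate, relaxed molecules of the two sides, in electronic energy at ωB97M-V/def2-TZVP//B3LYP-D3(BJ)/def2-SVP in the gas phase.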